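What changes when this beta-lactone comes apart, and how large is the barrier for that step?

Look at the drawing, and at what sits on each reacting atom: `CN(C)C(=O)[C@@:4]1(C(F)(F)F)[CH2:2][C:3](=O)[O:6]1>>CN(C)C(=O)[C:4](C(F)(F)F)=[O:6].O=[C:3]=[CH2:2]`.

The step drawn here, read from left to right, is a [2+2] cycloreversion of a beta-lactone to a ketene and a carbonyl compound.

The left-hand side is one molecule, and its ring has four atoms. Read round it and you meet C4, C2, C3 and O6, and O6 closes the ring back onto C4. C4 carries no hydrogen. Its four bonds go to O6, to C2, to a trifluoromethyl group and to the carbonyl carbon of a dimethylamide group, and the drawing marks C4 as a stereocentre. C2 is a methylene group standing between C4 and C3. C3 is the carbonyl carbon of the lactone: it has a double bond to an oxygen outside the ring and a single bond to O6. O6 is the ring oxygen, bonded to C3 and to C4.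

Now the changes. Two ring bonds break, C2-C4 and O6-C3, and these two lie opposite each other in the ring. No pair of atoms that was apart becomes bonded here. The ring is thereby divided across into two pairs of atoms, C2 with C3 and C4 with O6, and one molecule becomes two. In `CN(C)C(=O)[C:4](=[O:6])C(F)(F)F`, C4-O6 rises to a double bond. C4 is now a ketone carbon with three neighbours and no stereocentre, and it stands between the trifluoromethyl group and the amide carbonyl. In the ketene `[CH2:2]=[C:3]=O`, C2-C3 rises to a double bond. C3 now bears two double bonds, one to C2 and one to its oxygen, and C2 is a methylene end.

B3LYP-D3(BJ)/def2-SVP for energies, geometries and harmonic frequencies alike, an ideal gas at 298.15 K and 1 atm; in this class one molecule passes through the saddle point, and barriers count from the reactant at its lowest located minimum.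

The Gibbs free energy of activation is the electronic barrier plus the changes in zero-point energy and thermal enthalpy, plus the entropy term, which is minus the temperature times the change in entropy.

The barrier goes from 52.3 kcal/mol in electronic energy to 48.7 kcal/mol in free energy: by -3.6 kcal/mol.

The entropy term alone comes to -0.6 kcal/mol: a single molecule keeps its translation and nearly all its rotation on the way to the saddle point.

In the 166 reactions counted for this class the median correction is -3.4 kcal/mol, four in five from -4.2 kcal/mol to -2.7 kcal/mol; here it lies inside that range.

A margin of 0.8 kcal/mol around the electronic barrier less 3.4 kcal/mol took in at least four in five of these reactions: keep it for a further reaction.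

Here: 52.3 kcal/mol less 3.4 kcal/mol leaves 48.9 kcal/mol, against 48.7 kcal/mol computed: 0.2 kcal/mol apart, inside the margin.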